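The bonds to make and break, labelled on the atoms of the drawn reaction: `CC/[CH:9]=[CH:6]/[C:3](C)=[CH2:2].N#C[C:5]#[CH:4]>>CC[C@H:9]1[CH:6]=[C:3](C)[CH2:2][CH:4]=[C:5]1C#N`. The step drawn here, read from left to right, is a Diels-Alder reaction with an alkyne as the dienophile.

Two bonds have to be made, C2-C4 and C9-C5, each a new carbon-carbon single bond. None has to be broken outright. C2-C3 drops to a single bond, C6-C9 drops to a single bond, C4-C5 drops from a triple to a double bond, and C3-C6 rises to a double bond.

Now the partners, atom by atom. The diene is an open chain of four reacting carbons, C2, C3, C6 and C9. C2 is a terminal methylene end, doubly bonded to C3. C3 carries a methyl group and is singly bonded to C6. C6 bears one hydrogen and is doubly bonded to C9, and that double bond is drawn trans. C9 bears one hydrogen and an ethyl group, which makes it the substituted end of the diene, with the methyl group sitting on the inner carbon at the opposite end.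

The alkyne has two reacting carbons. C4 is its terminal carbon and bears one hydrogen. C5 carries the cyano group. As drawn, the methylene end C2 pairs with the hydrogen-bearing C4, and the ethyl-bearing C9 pairs with the cyano-bearing C5.

The product has a new six-membered carbon ring with two double bonds, C3-C6 and C4-C5. In that ring C2 is a methylene, C3 bears the methyl group, C5 bears the cyano group, and C9 bears the ethyl group and one hydrogen and is drawn as a stereocentre.

Geometries from B3LYP-D3(BJ)/def2-SVP; on them electronic energies in the gas phase, barriers from the separated molecules. Between B3LYP/def2-SVP and B3LYP-D3(BJ)/def2-SVP this step's barrier moves by -7.2 kcal/mol: from 16.8 kcal/mol to 9.6 kcal/mol. The class's own record, 78 steps computed alike: a median move of -8.5 kcal/mol, eight of ten from -9.8 kcal/mol to -7.3 kcal/mol: this step lies over the upper end of that span. What to allow for on a next step of this class computed alike: 1.3 kcal/mol around the barrier at B3LYP/def2-SVP with the class's median added, as in eight of ten or more of these steps. This step's own sum, 8.3 kcal/mol, misses its barrier at B3LYP-D3(BJ)/def2-SVP by 1.3 kcal/mol: within the allowance; the allowance is the longer of the span's two sides, so a step beyond the span's nearer end can still lie within the allowance; taken as it is, the barrier at B3LYP/def2-SVP misses that at B3LYP-D3(BJ)/def2-SVP by 7.2 kcal/mol; this step is one of the 78 steps counted. This step's barrier is better taken from ωB97M-V/def2-TZVP, which on the same geometries gives 18.3 kcal/mol.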